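`F[C:2]([CH:1]=[CH2:5])=[CH2:9].O=C[CH:8]=[CH2:4]`

What does this step build, and what number belongs to it?

Start with the groups on the drawing: a fluorine sits on C2 and a formyl group on C8, and both sides read `F[C:2]([CH:1]=[CH2:5])=[CH2:9].O=C[CH:8]=[CH2:4]>>O=C[C@@H:8]1[CH2:9][C:2](F)=[CH:1][CH2:5][CH2:4]1`. As drawn, from left to right, this step is a Diels-Alder reaction.

The left side holds two molecules. The diene `[CH2:5]=[CH:1][C:2](=[CH2:9])F` has two double bonds, C2-C9 and C1-C5, with C1 and C2 as its inner carbons and C9 and C5 as its methylene ends. The second molecule, `[CH2:4]=[CH:8]C=O`, is an aldehyde with one carbon-carbon double bond, C4-C8, and C4 is its methylene end. The right side holds one molecule, `O=C[C@H:8]1[CH2:4][CH2:5][CH:1]=[C:2](F)[CH2:9]1`, with a six-membered ring of carbon atoms. Two bonds form. The new bond C5-C4 joins methylene end to methylene end, and the new bond C9-C8 joins the diene's other methylene end to the carbon with the formyl group. C1-C2 rises to a double bond. C5-C1, C2-C9 and C4-C8 each drop to a single bond. C8 is drawn as a stereocentre in the product.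

The geometries, the harmonic frequencies and the energies all come from one level, B3LYP-D3(BJ)/def2-SVP in the gas phase; the class is one in which two molecules become one; a reaction energy here is the product side's energy less the reactant side's, taken between the separate, relaxed molecules of the two sides; each species counts as an ideal gas at 1 atm, 298.15 K. In electronic energy the reaction energy is -45.0 kcal/mol, in free energy -26.5 kcal/mol: this step's correction comes to +18.5 kcal/mol. Two molecules end as one, so free motion has turned into vibration: the entropy term alone comes to +14.5 kcal/mol; the rest of the correction, +4.0 kcal/mol, is zero-point energy and thermal enthalpy. Whatever the class, over 22,021 computed steps in which two molecules become one, the largest with 28 non-hydrogen atoms, the median of the corrections is +18.1 kcal/mol and four in five fall between +16.1 kcal/mol and +19.7 kcal/mol; for a step whose class is not counted, that gives: electronic reaction energy plus 18.1 kcal/mol, margin 2.0 kcal/mol. The margin is too narrow for some kinds of joining, though, whose correction is only about 15 kcal/mol. In this one class 4,078 steps are counted: median correction +18.9 kcal/mol, four fifths of them between +17.3 kcal/mol and +19.7 kcal/mol; the step told here stands inside that range. The finer rule puts the reaction energy in free energy of a further step of the class at its electronic reaction energy plus 18.9 kcal/mol, margin 1.6 kcal/mol, as far as that range reaches from the median; the two margins come from how far the corrections scatter; the error of the level itself is in neither. The coarser rule, worked on this step, gives -26.9 kcal/mol where the calculation has -26.5 kcal/mol: 0.4 kcal/mol apart, inside the coarser rule's margin of 2.0 kcal/mol. Worked with the class's median, -45.0 kcal/mol plus 18.9 kcal/mol comes to -26.1 kcal/mol, 0.4 kcal/mol from the computed -26.5 kcal/mol, inside the class's margin of 1.6 kcal/mol; the two estimates are equally close.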